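`CC(C)/[CH:7]=[S+:4]/[O-:2].c1coc([C:5]#[CH:3])c1>>CC(C)[C@@H:7]1[S:4][O:2][CH:3]=[C:5]1c1ccco1`

`Clc1ccc(/[CH:7]=[S+:4]/[O-:2])cc1.c1coc([C:5]#[CH:3])c1>>Clc1ccc([C@@H:7]2[S:4][O:2][CH:3]=[C:5]2c2ccco2)cc1`

Read from left to right, both reactions drawn here are of one class: each is a 1,3-dipolar cycloaddition of a sulfine (a thiocarbonyl oxide) to an alkyne.

Both reactions share one alkyne partner, a furan ring that carries an ethynyl group on the ring carbon next to its oxygen: C5 is the alkyne carbon bonded to the furan, and C3 is the terminal alkyne carbon, which bears one hydrogen. Both also share the reacting core of the sulfine, in which C7, bearing one hydrogen, is double-bonded to S4, and S4 is bonded to O2; S4 carries a formal positive charge and O2 a formal negative charge. In the isopropyl member and the 4-chlorophenyl member alike, two bonds form: C7-C5 and O2-C3. C7-S4 drops to a single bond. C5-C3 is drawn triple in the alkyne and double in the product. S4 and O2 are drawn with a single bond on both sides of the arrow, and no bond is drawn as breaking. The one group that is changed sits on C7, an atom that gains a bond: the isopropyl member has an isopropyl group there, joined through the carbon that bears the two methyl groups, and the 4-chlorophenyl member has a benzene ring, joined through the ring carbon opposite the one bearing chlorine. Each product holds a five-membered ring of C7, S4, O2, C3 and C5, with no formal charges. In that ring C7 is a stereocentre bearing the changed group and one hydrogen, C5 bears the furan ring, and C3 bears one hydrogen.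

For either member a barrier is the height above the separated molecules; a gap is called only where it is larger than 1.0 kcal/mol; every barrier below is an electronic energy at B3LYP-D3(BJ)/def2-SVP; the energies in both media rest on the geometries optimised in the gas phase.

The isopropyl member comes to a barrier of 10.1 kcal/mol in the gas phase, the 4-chlorophenyl member to one of 7.8 kcal/mol, a gap of 2.3 kcal/mol with the 4-chlorophenyl member as the lower.

In a conductor-like polarizable continuum model of acetonitrile, the isopropyl member has a barrier of 14.0 kcal/mol and the 4-chlorophenyl member one of 11.6 kcal/mol; the 4-chlorophenyl member's is the lower by 2.4 kcal/mol.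

Between the gas phase and the conductor-like model of acetonitrile the two barriers move by +3.9 kcal/mol (the isopropyl member) and +3.8 kcal/mol (the 4-chlorophenyl member); taken as the 4-chlorophenyl member's barrier less the isopropyl member's, the gap is -2.3 kcal/mol in the gas phase and -2.4 kcal/mol in the conductor-like model of acetonitrile, a move of 0.1 kcal/mol.

Over 562 counted pairs, made of 457 reactions of this class, by size, the median move is 3.0 kcal/mol for a barrier and 0.4 kcal/mol for a gap, and eight gaps of ten move by 1.0 kcal/mol or less; among the 276 pairs with a called gap in the gas phase the order is the same in the conductor-like model of acetonitrile for 221, the other way round for 1 and too close to call for 54; this pair is among those counted.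

Should a further pair of this class come up, the gap in the conductor-like model of acetonitrile is estimated as the gap in the gas phase, plus or minus 1.0 kcal/mol in eight cases of ten; a barrier by itself moves by 3.0 kcal/mol in the median, at least twice as far as a gap (0.4 kcal/mol); these numbers leave aside how near the continuum model comes to the truth.

With 0.1 kcal/mol, the move of this pair's gap lies within the 1.0 kcal/mol that eight of ten keep; the order of the two holds, with the 4-chlorophenyl member the lower in the gas phase as in the conductor-like model of acetonitrile.

How often such an estimate holds was counted on some computed cases of the class; for further cases it may hold less often.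

Oxidised sulfur needs a larger basis than def2-SVP. Outside that comparison, on the same geometries, the more reliable ωB97M-V/def2-TZVP gives gas-phase barriers of 21.6 kcal/mol for the isopropyl member and 18.6 kcal/mol for the 4-chlorophenyl member.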